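Let us write the step on our board: `c1(C(=O)O)cn(c2c(c(N3CC[C@@H]([N:7](C)CCC[CH2:6][Br:3])/C(C3)=N/OC)c(cc2c1=O)F)OC)C1CC1>>O=c1c2cc(F)c(N3CC[C@H](/C(C3)=N/OC)[N+:7]3(C)CCC[CH2:6]3)c(c2n(cc1C(=O)O)C1CC1)OC.[Br-:3]`. The reaction is a cyclisation in which an amine drives out bromide from its own chain. The forecaster thought about charge before anything else. It reasoned that a neutral molecule becoming a cation and a bromide pair would have to separate charge. In the gas phase nothing would stabilise that separation, so the forecaster expected it to cost energy. The forecaster argued that the transition state should lie late, since much of the charge would have to develop before the energy turned over.

Then the forecaster weighed what would offset that cost. It reasoned that C6 would be an open primary carbon and that bromide would be a good leaving group. It assumed that N7 would be a fairly basic amine. The forecaster thought that the tether would keep the approach from being perfectly linear, and it expected this to add a little cost. It judged that the large, polarisable framework could help stabilise the developing ion pair. The departing bromide should also gain attraction from the positive ammonium region. The forecaster concluded that the barrier should lie somewhat below those of comparable amine alkylations between separate molecules with simple amines.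

For the geometry, the forecaster expected the carbon-bromine bond to be strongly stretched at the saddle point. It pictured the forming N7-C6 bond as fairly advanced there. The ring might hold the nitrogen slightly farther away, but the forecaster reasoned that the late character should keep the two atoms close.

Now we turn to the calculation. A neural network potential named OrbMol v2 gave both geometries and energies. The zero is the starting minimum, with gas-phase electronic energy.

How high is the barrier? The calculation finds a barrier of 27.0 kcal/mol. The blind forecast of 24.0 kcal/mol for the barrier came out 3.0 kcal/mol too low. Next on our board comes a reaction energy of 3.3 kcal/mol from start to end of the path, with the products still together as an ion pair. The path began from a single initial conformer.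

Now we look at the bond that breaks. The optimised structures show C6-Br3 measuring 1.96 Å in the path's first minimum and a C6-Br3 distance of 2.53 Å in the transition structure. The forecast of 2.55 Å for C6-Br3 turned out 0.02 Å too long.

We also want a measure of bonding at the transition state. GFN2-xTB gave the bond orders, of Wiberg's kind. We read a bond order of 0.53 for C6-Br3 at the saddle point and a bond order of 0.34 for N7-C6.

That leaves the bond that closes the ring. Its two geometries give an N7-C6 separation of 1.53 Å at the product end of the path and an N7-C6 distance of 2.03 Å at the saddle point. The forecast of 2.05 Å for N7-C6 turned out 0.02 Å too long. The potential imitates ωB97M-V in def2-TZVPD. The reaction energy is uphill only because nothing solvates the ions in the gas phase: in a polar solvent such a ring closure runs downhill, to the ammonium salt.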